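`FC(F)(F)O[C@H:2]1[CH2:4][C:6](c2ccccc2)=[N:3]1>>FC(F)(F)O/[CH:2]=[N:3]/[C:6](c1ccccc1)=[CH2:4]`

`CC(C)O[C@H:2]1[CH2:4][C:6](c2ccccc2)=[N:3]1>>CC(C)O/[CH:2]=[N:3]/[C:6](c1ccccc1)=[CH2:4]`

Each of the two reactions drawn here, read from left to right, is a four-electron ring opening of a 1-azetine.

The single change between the two structures is the group on C2: a trifluoromethoxy group in the trifluoromethoxy member, an isopropoxy group in the isopropoxy member. In the trifluoromethoxy member, the oxygen on C2 carries a carbon with three fluorines. In the isopropoxy member, that oxygen carries a carbon with two methyl groups and one hydrogen. Each reactant holds a four-membered ring of three carbons and one nitrogen. C6 carries a phenyl ring and is double-bonded to N3. C4 is a methylene carbon between C6 and C2. C2 carries one hydrogen and the oxygen of the changed group, and its bond to N3 closes the ring.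

In both reactions C4-C2 breaks, and no bond forms between atoms that were unbonded in the reactant. C4-C6 rises to a double bond, N3-C2 rises to a double bond, and C6-N3 drops to a single bond. The changed group sits directly on C2, an atom that loses a bond: C2 is one end of the bond that breaks and one end of N3-C2.

Each product is an open chain. C4 is now a terminal methylene carbon double-bonded to C6, C6 keeps its phenyl ring and is singly bonded to N3, and N3 is double-bonded to C2, which still carries its hydrogen and the changed group.

For either member a barrier is the height above the reactant at its lowest located minimum; no structure is optimised anew for either level: the geometries are those of B3LYP-D3(BJ)/def2-SVP; a gap is called only where it is larger than 1.0 kcal/mol; the barriers are given in electronic energy, in the gas phase.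

The trifluoromethoxy member comes to a barrier of 27.1 kcal/mol at B3LYP-D3(BJ)/def2-SVP, the isopropoxy member to one of 21.3 kcal/mol; between the two lies a gap of 5.8 kcal/mol, the isopropoxy member being the lower.

The barriers at B3LYP-D3(BJ)/def2-TZVP are 27.0 kcal/mol for the trifluoromethoxy member and 20.6 kcal/mol for the isopropoxy member; the gap is 6.4 kcal/mol, and the lower barrier is the isopropoxy member's.

The barriers move by -0.1 kcal/mol for the trifluoromethoxy member and by -0.7 kcal/mol for the isopropoxy member between B3LYP-D3(BJ)/def2-SVP and B3LYP-D3(BJ)/def2-TZVP; with its sign, as the isopropoxy member's barrier less the trifluoromethoxy member's, the gap reads -5.8 kcal/mol and then -6.4 kcal/mol: a move of 0.6 kcal/mol.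

For the 399 pairs counted in this class, which 336 reactions make up, the sizes of the moves have these medians: 1.3 kcal/mol for a barrier, 0.3 kcal/mol for a gap; for eight of ten gaps the move is 1.0 kcal/mol or less; where the gap is called at B3LYP-D3(BJ)/def2-SVP, in 266 pairs, the order holds at B3LYP-D3(BJ)/def2-TZVP in 243, turns in none and is too close to call in 23; this pair is one of those counted.

As for a further pair of this class, take the gap at B3LYP-D3(BJ)/def2-SVP as the estimate of the gap at B3LYP-D3(BJ)/def2-TZVP, usually to within 1.0 kcal/mol; the barriers themselves move at least twice as far: 1.3 kcal/mol in the median against 0.3 kcal/mol; none of these numbers says how accurate either level is.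

The gap of this pair moves by 0.6 kcal/mol, which lies within the 1.0 kcal/mol that covers eight cases of ten; the isopropoxy member has the lower barrier at B3LYP-D3(BJ)/def2-SVP and at B3LYP-D3(BJ)/def2-TZVP alike: the order holds.

How often such an estimate holds was counted on some computed cases of the class; for further cases it may hold less often.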